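The step is drawn as `COC(OC)[C:7]#[C:5][CH2:1][O:8][C:6](C)=[CH2:3]>>COC(OC)[C:7]([CH2:3][C:6](C)=[O:8])=[C:5]=[CH2:1]`. On the left, C7 is one end of the alkyne and carries the carbon with the two methoxy groups, while C5, the other alkyne carbon, is joined to the methylene C1. C1 is bonded to O8, and O8 to C6, which bears a methyl group and is double-bonded to the terminal methylene C3. On the right, C3 sits on C7, O8 is the ketone oxygen on C6, and C5 stands between C7 and C1 as the centre of an allene. The methyl group stays on C6, and the carbon with the two methoxy groups stays on C7. Reading the two sides against each other, C3-C7 forms and O8-C1 breaks. C6-O8 rises to a double bond, C3-C6 drops to a single bond and C1-C5 rises to a double bond, while C5-C7 goes from triple to double as drawn. The reacting atoms C1, C5, C7, C3, C6 and O8 form a ring of six atoms at the transition state. As drawn, from left to right, this step is a propargyl Claisen-type [3,3]-sigmatropic rearrangement to an allene.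

The setting, unless another is named: electronic energy, B3LYP-D3(BJ)/def2-SVP, the gas phase, with a barrier measured from the minimum at the reactant end of the path. Here bond orders are Wiberg bond orders in the IAO basis. The atoms to watch are C3 and C7, which carry the new bond, and O8 and C1, which carry the bond that breaks. 2% of the way along the stretch of the path in which the bonds change, the electronic energy at B3LYP-D3(BJ)/def2-SVP in the gas phase lies 18.1 kcal/mol above the minimum at the reactant end of the path; C3-C7 measures 2.56 Å (bond order 0.06), O8-C1 measures 1.45 Å (0.90).

Where does the transition state lie? The transition state comes at 38% of the stretch of the path in which the bonds change. Early or late is judged here by the bond orders: on average the two forming and breaking bonds have come 32% of their way at the transition state (early under 40%, late over 60%), which makes it early; the place on the way, in per cent of the stretch, is a second measure. How high does the path climb to that point? In the calculation, that climb amounts to a 26.1 kcal/mol barrier at B3LYP-D3(BJ)/def2-SVP in the gas phase, in electronic energy, above the minimum at the reactant end of the path. Beside it stands a 30.5 kcal/mol barrier at ωB97M-V/def2-TZVP//B3LYP-D3(BJ)/def2-SVP in the gas phase, in electronic energy, above the minimum at the reactant end of the path.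

Do C3-C7 and O8-C1 change together or one after the other? Along the path O8-C1 lags behind C3-C7. For the two bonds in turn, C3-C7 reaches half of its change at 40% of the stretch of the path in which the bonds change, and O8-C1 reaches half of its change at 60% of that stretch. Attention now returns to C3-C7, the bond that forms, and to O8-C1, the bond that breaks. 51% of the way along the stretch of the path in which the bonds change, the electronic energy at B3LYP-D3(BJ)/def2-SVP in the gas phase lies 23.1 kcal/mol above the minimum at the reactant end of the path; C3-C7 measures 1.77 Å (bond order 0.69), O8-C1 measures 1.64 Å (0.62). The point at 51% of that stretch is not the path's end: its energy stands 48.9 kcal/mol above the minimum at the product end of the path. The calculation gives a reaction energy of -25.8 kcal/mol at B3LYP-D3(BJ)/def2-SVP in the gas phase, in electronic energy, between the minima at the two ends of the path.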